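`C[SiH:8](C)[CH2:7][C:6](C=O)=[O:1]`

I start with the drawing. Si8 carries two methyl groups and a hydrogen, and it sits on C7, a methylene carbon. C7 is joined to C6. C6 holds a carbonyl oxygen, O1, and an aldehyde group. Here is the step: `C[SiH:8](C)[CH2:7][C:6](C=O)=[O:1]>>C[SiH:8](C)[O:1][C:6](C=O)=[CH2:7]`.

As drawn, from left to right, this step is a 1,3-shift of a silyl group from carbon to oxygen.

I read the changes off the two sides. Si8-O1 forms. Si8-C7 breaks. C7-C6 rises to a double bond, and C6-O1 drops to a single bond.

What should the energy do? The forecaster reasoned that a silicon-oxygen bond would be considerably stronger than a silicon-carbon bond. It expected that gain to outweigh the cost of trading a carbon-oxygen pi bond for a weaker carbon-carbon pi bond. It thought the new double bond would draw further stabilization from the aldehyde carbonyl. The forecaster concluded that the step should be clearly downhill. The forecaster expected the barrier to come from stretching the silicon-carbon bond as the carbonyl oxygen approached silicon. It reasoned that the hydrogen on silicon would help a little. It thought the aldehyde next to C6 would help too.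

Now I fix the terms of the count: the level is ωB97M-V/def2-TZVP//B3LYP-D3(BJ)/def2-SVP in the gas phase and the energies are given in electronic energy, unless something else is named; a barrier is counted from the reactant at its lowest located minimum. I go to the saddle point first. The calculation gives a barrier in electronic energy above the reactant at its lowest located minimum at ωB97M-V/def2-TZVP//B3LYP-D3(BJ)/def2-SVP in the gas phase that comes to 32.6 kcal/mol. On the height of that saddle point, the blind forecast of 28.0 kcal/mol for the barrier in electronic energy above the reactant at its lowest located minimum at ωB97M-V/def2-TZVP//B3LYP-D3(BJ)/def2-SVP in the gas phase was 4.6 kcal/mol too low.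

I take the kinds of energy one at a time. With zero-point energy I write down a barrier in electronic energy with zero-point energy above the reactant at its lowest located minimum at ωB97M-V/def2-TZVP//B3LYP-D3(BJ)/def2-SVP in the gas phase that comes to 31.5 kcal/mol. The enthalpy of activation is the heat that must go in at constant pressure to bring the reactant to the saddle point. For that quantity I note a barrier in enthalpy above the reactant at its lowest located minimum at ωB97M-V/def2-TZVP//B3LYP-D3(BJ)/def2-SVP in the gas phase that comes to 31.3 kcal/mol. Free energy comes next, and I commit to a barrier in free energy (harmonic, 1 atm) above the reactant at its lowest located minimum at ωB97M-V/def2-TZVP//B3LYP-D3(BJ)/def2-SVP in the gas phase that comes to 32.2 kcal/mol. Then I treat the low modes in the other way and reach a barrier in free energy (low modes after Grimme, 1 atm) above the reactant at its lowest located minimum at ωB97M-V/def2-TZVP//B3LYP-D3(BJ)/def2-SVP in the gas phase that comes to 32.0 kcal/mol. I change the standard state and have a barrier in free energy (harmonic, 1 M) above the reactant at its lowest located minimum at ωB97M-V/def2-TZVP//B3LYP-D3(BJ)/def2-SVP in the gas phase that comes to 32.2 kcal/mol. The last variant, with both changes in place, is a barrier in free energy (low modes after Grimme, 1 M) above the reactant at its lowest located minimum at ωB97M-V/def2-TZVP//B3LYP-D3(BJ)/def2-SVP in the gas phase that comes to 32.0 kcal/mol.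

Where does the count begin? The path has a first minimum of its own, and from there I read a barrier in electronic energy above the minimum at the reactant end of the path at ωB97M-V/def2-TZVP//B3LYP-D3(BJ)/def2-SVP in the gas phase that comes to 32.6 kcal/mol.

Now I turn to where the step leads. The path ends with a -12.2 kcal/mol reaction energy in electronic energy between the minima at the two ends of the path at ωB97M-V/def2-TZVP//B3LYP-D3(BJ)/def2-SVP in the gas phase. The geometry method has a -10.8 kcal/mol reaction energy in electronic energy between the minima at the two ends of the path at B3LYP-D3(BJ)/def2-SVP in the gas phase. The calculation also shows a -14.6 kcal/mol reaction energy in electronic energy between the separate, relaxed molecules of the two sides at ωB97M-V/def2-TZVP//B3LYP-D3(BJ)/def2-SVP in the gas phase. The blind forecast of -15.0 kcal/mol for the reaction energy in electronic energy between the separate, relaxed molecules of the two sides at ωB97M-V/def2-TZVP//B3LYP-D3(BJ)/def2-SVP in the gas phase was 0.4 kcal/mol too low, which counts as a hit.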